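`O=C[c:3]1[cH:5][cH:8]o[cH:1]1.FC(F)[CH:7]=[O:9]`

Two bonds have to be made here, C1-C7 and C8-O9, in this reaction: `O=C[c:3]1[cH:5][cH:8]o[cH:1]1.FC(F)[CH:7]=[O:9]>>O=C[C:3]1=[CH:5][C@H:8]2O[C@@H:1]1[C@H:7](C(F)F)[O:9]2`. As drawn, from left to right, this step is a hetero-Diels-Alder reaction of a diene with a heterodienophile. In the molecule on the left, the ring is a furan of five atoms, and the formyl group hangs on C3. C1 and C8 are the two ring carbons bonded to the ring oxygen; C1 is joined to C3, and C8 is joined to C5. The second molecule is an aldehyde too: its carbonyl carbon C7 carries the difluoromethyl group, and its carbonyl oxygen is O9. In the product C7 sits on C1 and O9 sits on C8. Nothing is broken outright, but the bonding in both molecules has to shift. C7-O9 drops to a single bond. C1-C3 drops to a single bond, C5-C8 drops to a single bond, and C3-C5 rises to a double bond.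

Anyone who picks up a barrier from a paper needs to know what it is tied to. The structures here were optimised at B3LYP-D3(BJ)/def2-SVP in the gas phase: the saddle point, where the reacting atoms form a ring of six atoms in the exo arrangement, and the minima on both sides. Every other level is a single point on those structures. How far does the barrier differ from level to level? Does the reaction energy keep one sign? Energies are given in electronic energy at B3LYP-D3(BJ)/def2-SVP in the gas phase and a barrier is counted from the separated molecules, unless something else is named.

Take the three single-point levels in turn, each set against the level of the optimisation. For the first, in electronic energy in the gas phase, the change from B3LYP-D3(BJ)/def2-SVP to B3LYP/6-31G(d)//B3LYP-D3(BJ)/def2-SVP raises the barrier, counted from the separated molecules, by 4.9 kcal/mol. For the second, in electronic energy in the gas phase, the change from B3LYP-D3(BJ)/def2-SVP to M06-2X/6-311+G(d,p)//B3LYP-D3(BJ)/def2-SVP raises the barrier, counted from the separated molecules, by 2.7 kcal/mol. For the third, in electronic energy in the gas phase, the change from B3LYP-D3(BJ)/def2-SVP to PBE0-D3(BJ)/def2-SVP//B3LYP-D3(BJ)/def2-SVP lowers the barrier, counted from the separated molecules, by 3.6 kcal/mol.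

Now the barriers themselves, with the optimisation's own level coming ahead of the same three. Keeping the structures of the saddle point and of the minima on both sides as B3LYP-D3(BJ)/def2-SVP gave them, the barrier in electronic energy above the separated molecules in the gas phase is 17.2 kcal/mol at B3LYP-D3(BJ)/def2-SVP, 22.1 kcal/mol at B3LYP/6-31G(d), 19.9 kcal/mol at M06-2X/6-311+G(d,p) and 13.6 kcal/mol at PBE0-D3(BJ)/def2-SVP.

That leaves the two ends of the path and the question of the sign. The optimised structures carry a reaction energy of -1.4 kcal/mol at B3LYP-D3(BJ)/def2-SVP in the gas phase, in electronic energy, between the separate, relaxed molecules of the two sides. With the first single point the calculation has a reaction energy of 2.4 kcal/mol at B3LYP/6-31G(d)//B3LYP-D3(BJ)/def2-SVP in the gas phase, in electronic energy, between the separate, relaxed molecules of the two sides. The second single point brings a reaction energy of -4.6 kcal/mol at M06-2X/6-311+G(d,p)//B3LYP-D3(BJ)/def2-SVP in the gas phase, in electronic energy, between the separate, relaxed molecules of the two sides. The third gives a reaction energy of -9.4 kcal/mol at PBE0-D3(BJ)/def2-SVP//B3LYP-D3(BJ)/def2-SVP in the gas phase, in electronic energy, between the separate, relaxed molecules of the two sides.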